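The bonds that have to be made and broken carry their atom labels in the reaction as drawn: `[BH3-:4][NH3+:1].CC(C)(C)C[CH:9]=[O:7]>>[BH2:4][NH2:1].CC(C)(C)C[CH2:9][OH:7]`. As drawn, from left to right, this step is a transfer of two hydrogens from an amine borane to a carbonyl group. H1-O7 and H4-C9 are the new bonds, and H1-N1 and B4-H4 are the bonds that break. One partner is the amine borane `[BH3-:4][NH3+:1]`, in which B4 and N1 are joined by one bond and each holds three hydrogens. B4 carries a formal negative charge and N1 a formal positive charge, and the molecule as a whole is neutral. H4 is one of the three hydrogens on B4, and H1 is one of the three on N1; the other two on each atom stay in place. The second partner is the aldehyde `CC(C)(C)C[CH:9]=[O:7]`. Its carbonyl group consists of C9 and O7, joined by a double bond. O7 is terminal and bears no hydrogen. C9 bears one hydrogen and a methylene group, and that methylene group is attached to a tert-butyl group. Neither of these two groups takes part in any bond change as drawn. H4 passes from B4 to C9, and H1 passes from N1 to O7. The two hydrogens leave adjacent atoms and arrive on adjacent atoms. C9-O7 drops to a single bond. New in the alcohol `CC(C)(C)C[CH2:9][OH:7]` are the hydroxyl group at O7 and a second hydrogen on C9. In `[BH2:4][NH2:1]`, B4 and N1 each bear two hydrogens and no formal charge. Barriers from the complex of the two partners, in electronic energy, in the gas phase, on geometries optimised at B3LYP-D3(BJ)/def2-SVP. At B3LYP-D3(BJ)/def2-SVP the saddle point lies 1.8 kcal/mol below the separated molecules and above the complex to which they first bind, 14.1 kcal/mol below them: the barriers here count from that complex. Keep basis-set superposition in mind: with a double-zeta basis, partners that sit close use each other's basis functions, so the complex and the saddle point both come out a few kcal/mol too low relative to the separated molecules. This step's barrier reads 12.3 kcal/mol at B3LYP-D3(BJ)/def2-SVP and 13.5 kcal/mol at B3LYP-D3(BJ)/def2-TZVP, a move by +1.2 kcal/mol. Among the 155 steps of its class computed alike the median move is +1.4 kcal/mol; between +0.7 kcal/mol and +1.9 kcal/mol lie eight of ten: this step lies inside that span. What to allow for on a next step of this class computed alike: 0.7 kcal/mol around the barrier at B3LYP-D3(BJ)/def2-SVP with the class's median added, as in eight of ten or more of these steps. On this step itself 12.3 kcal/mol with the median added gives 13.7 kcal/mol, 0.2 kcal/mol from the 13.5 kcal/mol at B3LYP-D3(BJ)/def2-TZVP: within that allowance; without the median added the miss is 1.2 kcal/mol; this step is one of the 155 steps counted.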